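At the reactant end of the path lie two separate molecules, the azide `N#CCN=[N+]=[N-]` and the alkyne `C#CCC(C)C`, with no bond yet between them. The step as drawn, with labels on the reacting atoms, is `N#CC[N:3]=[N+:6]=[N-:1].CC(C)C[C:5]#[CH:2]>>CC(C)C[c:5]1[n:3](CC#N)[n:6][n:1][cH:2]1`.

As drawn, from left to right, this step is a 1,3-dipolar cycloaddition of an azide to an alkyne.

The azide holds a chain of three nitrogen atoms. N3 carries the cyanomethyl group and is drawn with a double bond to N6, which bears the formal positive charge. N6 is in turn drawn with a double bond to N1, the terminal atom, which bears the formal negative charge. The alkyne has two carbon atoms joined by a triple bond, C5-C2. C5 carries the isobutyl group and C2 carries a hydrogen atom.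

The product contains a five-membered ring, made up of N3, N6, N1, C2 and C5 in that order around it. Two bonds form, N3-C5 and N1-C2. N3-N6 and N6-N1 appear in the product as ring bonds, and so does C5-C2. The cyanomethyl group stays on N3 and the isobutyl group stays on C5, so the two substituents stand on neighbouring ring atoms. What the drawings leave open is the height of the barrier and the place of the transition state on the path.

For the path that now follows, here the level is B3LYP-D3(BJ)/def2-SVP in the gas phase, energies are told in electronic energy and a barrier is measured from the complex of the two partners, save where something else is named. For the bonds along it, by bond order is meant the Wiberg bond order in the IAO basis.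

Take the pairs N3 with C5 and N1 with C2: once 25% of the stretch of the path in which the bonds change lies behind, the electronic energy at B3LYP-D3(BJ)/def2-SVP in the gas phase has come to 17.7 kcal/mol above the complex of the two partners; N3-C5 measures 2.29 Å (bond order 0.21), N1-C2 measures 2.18 Å (0.27).

Where does the transition state lie? 29% of the stretch of the path in which the bonds change lies before the transition state.

How high does it stand? The calculation finds a barrier of 17.9 kcal/mol at B3LYP-D3(BJ)/def2-SVP in the gas phase, in electronic energy, above the complex of the two partners. Beside it stands a barrier of 22.4 kcal/mol at ωB97M-V/def2-TZVP//B3LYP-D3(BJ)/def2-SVP in the gas phase, in electronic energy, above the complex of the two partners.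

How far have the bond changes come at the transition state? Judged by how far the bond changes have come at the transition state, 22% on average (under 40% early, over 60% late), the transition state is early; the per cent of the stretch says where it lies on the way, which is another measure.

The path has a single stage.

Attention stays on N3 with C5 and on N1 with C2: once 73% of the stretch of the path in which the bonds change lies behind, the electronic energy at B3LYP-D3(BJ)/def2-SVP in the gas phase has come to 19.7 kcal/mol below the complex of the two partners; N3-C5 measures 1.79 Å (bond order 0.83), N1-C2 measures 1.57 Å (1.02).

The path goes on beyond the point at 73% of that stretch: the energy there is still 48.0 kcal/mol above the minimum at the product end of the path. The step as a whole carries a reaction energy of -67.7 kcal/mol at B3LYP-D3(BJ)/def2-SVP in the gas phase, in electronic energy, between the minima at the two ends of the path.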